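Let us start with what the forecaster has in front of it, and what is hidden from it. It sees the drawn structures, the list of bonds that change, and the question. It sees no energy, no length, no geometry from any calculation. We put the same thing on the board: `O=C[NH:7][C@H:8](CO)[CH3:3]>>O=C[NH+:7]=[C-:8]CO.[CH4:3]`.

We read it off together. In `O=C[NH:7][C@H:8](CO)[CH3:3]` the carbon C8 carries four things: the formamide nitrogen N7, a hydroxymethyl group, the hydrogen H8 and the methyl carbon C3. On the right-hand side C8 keeps only N7 and the hydroxymethyl group. C8-H8 breaks, C3-C8 breaks, and C3-H8 forms. The methyl group leaves with the hydrogen as methane, `[CH4:3]`. What stays is `O=C[NH+:7]=[C-:8]CO`, drawn with a positive formal charge on N7 and a negative one on C8, and C8-N7 rises to a double bond. The three reacting atoms, C8, H8 and C3, make a ring of three at the transition state.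

Now the reasoning from the structures alone. The forecaster reasoned that two strong sigma bonds at one carbon would have to be given up while only one new bond to hydrogen is made. It expected the barrier to be very costly on that account. The forecaster thought the amide nitrogen would help the two-coordinate carbon only in part, because its lone pair should already be shared with the carbonyl group. The forecaster judged the product to be a high-energy species, and it concluded that the saddle point should look like the products. From that it expected the bond to the methyl carbon to be nearly severed at the saddle point. It also expected the hydrogen to have moved a good way off C8, with that bond clearly stretched.

We turn to the geometry before any energy. At the start the calculation gives C3-C8 measuring 1.52 Å at the reactant end of the path and C8-H8 measuring 1.10 Å. At the saddle point we find C3-H8 at 1.38 Å and C8-H8 at 1.22 Å and C3-C8 at 2.25 Å at the transition state. On the two bonds to the hydrogen, C3-H8 at the transition state, 1.38 Å, is longer than C8-H8, 1.22 Å. In methane the calculation ends with C3-H8 measuring 1.10 Å at the product end of the path.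

How far has each bond come in electronic terms? A word on the measure: the bond orders are of Wiberg's kind, in the IAO basis and the charges are IAO charges, at B3LYP-D3(BJ)/def2-SVP. With that settled, C3-C8 stands at 50% of its change in bond order at the transition state. For the two bonds to hydrogen, C8-H8 stands at 37% of its change in bond order, and C3-H8 stands at 36% of its change in bond order. Over the set, on average the three forming and breaking bonds stand at 41% of their change in bond order. The bond to nitrogen shows a C8-N7 bond order of 1.20. For the course of the path, along the path the bonds change in one stage, and the calculation gives a synchronicity of 0.89 at the transition state.

We can also ask where the charge sits on the carbon that is left behind. The calculation puts 0.00 e on C8 at the reactant end of the path and -0.13 e on C8 at the transition state.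

Now we need the energies. The convention goes on the board: energies are given in electronic energy at ωB97M-V/def2-TZVP//B3LYP-D3(BJ)/def2-SVP in the gas phase, unless something else is named, and a barrier is counted from the minimum at the reactant end of the path. For the climb the calculation gives a barrier of 88.5 kcal/mol in electronic energy above the minimum at the reactant end of the path at ωB97M-V/def2-TZVP//B3LYP-D3(BJ)/def2-SVP in the gas phase. Across the whole step it gives a reaction energy of 64.7 kcal/mol in electronic energy between the minima at the two ends of the path at ωB97M-V/def2-TZVP//B3LYP-D3(BJ)/def2-SVP in the gas phase.

That leaves the guesses, which we take one at a time. On the height of the climb, the blind forecast of 88.0 kcal/mol for the barrier in electronic energy above the minimum at the reactant end of the path at ωB97M-V/def2-TZVP//B3LYP-D3(BJ)/def2-SVP in the gas phase came out 0.5 kcal/mol too low, which counts as a hit. On the bond to the methyl carbon, the blind forecast of 2.25 Å for C3-C8 at the transition state came out exactly right, which counts as a hit. On the bond from C8 to the hydrogen, the forecast of 1.45 Å for C8-H8 came out 0.23 Å too long. On the place of the saddle point along the path, the blind forecast that the transition state would be late does not hold: this is a central transition state.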